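`C[C:2]1=[CH:6][CH2:1][CH:4]=[N:9]1`

Let us draw the ring of five atoms in which everything happens: C1, C6, C2, N9 and C4, joined in that sequence, with C4 bonded back to C1. That is the whole ring of the reactant `C[C:2]1=[CH:6][CH2:1][CH:4]=[N:9]1`, and the only atom outside it is the carbon of the methyl group on C2. C1 is the methylene carbon. It sits between C6, which is doubly bonded to C2, and C4, which is doubly bonded to N9.

Now the product, `C[C:2](=[N+:9]=[CH-:4])[CH:6]=[CH2:1]`. The ring is gone and we have an open chain. C1-C4 breaks, and that is the only bond that disappears from the drawing. C1-C6 rises to a double bond, so C1 becomes a terminal methylene end of a vinyl group. C2-C6 drops to a single bond. C2-N9 rises to a double bond, and the nitrogen now carries a formal positive charge between two double bonds, with the formal negative charge on C4 at the end of the chain. No atom moves from one neighbour to another; a ring bond opens and the other ring bonds rearrange around it.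

So what do we want to know as we walk along the path? How long is C1-C4 at each place where we stop, and how much bond is left in it? How high does the energy stand there? Where along the way does the transition state lie? And does the path have one stage or several?

We need two conventions on the board. For the energies, energies are given in electronic energy at B3LYP-D3(BJ)/def2-SVP in the gas phase, unless something else is named, and a barrier is counted from the minimum at the reactant end of the path. For the bonding, the bond orders are of Wiberg's kind, in the IAO basis.

We start the walk from the reactant end and keep our eyes on the two carbons that are to part, C1 and C4. At our opening stop the calculation gives this much: at 24% of the stretch of the path in which the bonds change the electronic energy at B3LYP-D3(BJ)/def2-SVP in the gas phase is 31.7 kcal/mol above the minimum at the reactant end of the path, with C1-C4 at 1.91 Å (bond order 0.83).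

Next we ask where the top is. In the calculation, the transition state lies at 67% of the stretch of the path in which the bonds change. As for its character, judged by how far the bond changes have come, the transition state is late. And on the form of the whole route, the path runs in one stage.

How high is that top? The calculation gives a 55.7 kcal/mol barrier in electronic energy above the minimum at the reactant end of the path at B3LYP-D3(BJ)/def2-SVP in the gas phase. On the same geometries, the second method gives a 61.8 kcal/mol barrier in electronic energy above the minimum at the reactant end of the path at ωB97M-V/def2-TZVP//B3LYP-D3(BJ)/def2-SVP in the gas phase.

Beyond the top we go on toward the open chain, and again we look at the distance between C1 and C4, at what remains of the bond between them, and at where the energy stands near the product end of the stretch. There the calculation finds that at 97% of the stretch of the path in which the bonds change the electronic energy at B3LYP-D3(BJ)/def2-SVP in the gas phase is 51.2 kcal/mol above the minimum at the reactant end of the path, with C1-C4 at 2.76 Å (bond order 0.14).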